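The trifluoromethyl member: `FC(F)(F)[C:4]1=[CH:2][CH2:3]C[CH2:6]1>>FC(F)(F)[C:4]1=[CH:6]C[CH:3]=[CH:2]1.[H][H]`. The tert-butyl member: `CC(C)(C)[C:4]1=[CH:2][CH2:3]C[CH2:6]1>>CC(C)(C)[C:4]1=[CH:6]C[CH:3]=[CH:2]1.[H][H]`.

Read from left to right, both reactions drawn here are of one class: each is a loss of dihydrogen from a five-membered ring (a 1,4-elimination across the ring).

One group separates the two structures: the trifluoromethyl member carries a trifluoromethyl group on C4, and the tert-butyl member carries a tert-butyl group on that same atom. Each starting molecule is a cyclopentene, a five-membered carbon ring with one double bond. In both, that double bond joins C4 and C2, C3 is bonded to C2, C6 is bonded to C4, and a methylene carbon links C3 and C6. The H3-C3 and C6-H6 bonds break, and the H3-H6 bond forms. C2-C4 drops to a single bond, while C3-C2 and C4-C6 each rise to a double bond. C4 carries neither departing hydrogen. It is bonded directly to C6, whereas C3 is reached from it through C2. The products are dihydrogen and a cyclopentadiene with the group still on C4.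

No lower barrier is named where the two lie within 1.0 kcal/mol; no structure is optimised anew in the solvent model: the geometries are the gas-phase ones; the barriers are given in electronic energy, all of them at B3LYP-D3(BJ)/def2-SVP; a barrier means, for both members, the height above the reactant at its lowest located minimum.

In the gas phase the calculation gives 62.2 kcal/mol for the trifluoromethyl member and 61.0 kcal/mol for the tert-butyl member: the tert-butyl member has the lower barrier, by 1.2 kcal/mol.

In a conductor-like polarizable continuum model of acetonitrile one finds a barrier of 61.6 kcal/mol for the trifluoromethyl member and of 60.2 kcal/mol for the tert-butyl member: the tert-butyl member has the lower barrier, by 1.4 kcal/mol.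

The barriers move by -0.6 kcal/mol for the trifluoromethyl member and by -0.8 kcal/mol for the tert-butyl member between the gas phase and the conductor-like model of acetonitrile; the gap, the tert-butyl member's barrier less the trifluoromethyl member's, goes from -1.2 kcal/mol to -1.4 kcal/mol: a move of 0.2 kcal/mol.

Over 213 counted pairs, made of 178 reactions of this class, the same change of medium moves a barrier by 0.6 kcal/mol in the median and a pair's gap by 0.1 kcal/mol, sizes without sign; eight of ten gaps move by 0.2 kcal/mol or less; the order that is called in the gas phase, in 60 pairs, stands in the conductor-like model of acetonitrile in 53, is turned round in none and is too close to call in 7; this pair is among those counted.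

Where a further pair of the class comes in, the estimate of the gap in the conductor-like model of acetonitrile is the gap in the gas phase, to within 0.2 kcal/mol in eight cases of ten; a single barrier is another matter: its median move, 0.6 kcal/mol, is at least twice the gap's, 0.1 kcal/mol; none of these numbers says how accurate the continuum model is.

Worked on this pair: a move of 0.2 kcal/mol, within the allowance of 0.2 kcal/mol; the order of the two holds, with the tert-butyl member the lower in the gas phase as in the conductor-like model of acetonitrile.

How often such an estimate holds was counted on some computed cases of the class; for further cases it may hold less often.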